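`COC(=O)[C:9](C#N)=[N+:5]=[N-:3].CO[CH:2]=[CH2:1]`

I start with the ring in which the bonds change. At the saddle point the reacting atoms close a ring of five atoms: C9, N5, N3, C2 and C1. Three of them come from one molecule, `COC(=O)[C:9](C#N)=[N+:5]=[N-:3]`. There C9 carries an ester group and a cyano group, N5 sits in the middle with a formal positive charge, and N3 is the terminal nitrogen with a formal negative charge. The other two come from `CO[CH:2]=[CH2:1]`. C2 bears the methoxy group and C1 is the methylene end.

Now I pair the ends. C9-C1 forms. N3-C2 forms. So two bonds form and none breaks. C9-N5 drops to a single bond. C1-C2 drops to a single bond. The formal charges on the nitrogens are gone in the product, `COC(=O)[C@:9]1(C#N)[N:5]=[N:3][C@H:2](OC)[CH2:1]1`. At the saddle point the ester carbonyl group is s-trans to the reacting C9-N5 double bond.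

I commit to that as the step. Next I need energies, and I need to say what they mean. My convention: unless something else is named, an energy here is an electronic energy at B3LYP-D3(BJ)/def2-SVP in the gas phase, and a barrier is counted from the separated molecules.

How high is the climb at the level that found the geometries? The optimised structures yield a 19.0 kcal/mol barrier in electronic energy above the separated molecules at B3LYP-D3(BJ)/def2-SVP in the gas phase. And where does the product lie? The same structures yield a -21.3 kcal/mol reaction energy in electronic energy between the separate, relaxed molecules of the two sides at B3LYP-D3(BJ)/def2-SVP in the gas phase.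

A barrier is always a barrier at some level. What do the other levels say for this same saddle point? I keep the structures and change only the level, one at a time.

I take the first name. The single points come to a 27.5 kcal/mol barrier in electronic energy above the separated molecules at M06-2X/def2-TZVP//B3LYP-D3(BJ)/def2-SVP in the gas phase. As for the shift, in electronic energy in the gas phase, the change from B3LYP-D3(BJ)/def2-SVP to M06-2X/def2-TZVP//B3LYP-D3(BJ)/def2-SVP raises the barrier, counted from the separated molecules, by 8.5 kcal/mol. For the product side I note a -22.9 kcal/mol reaction energy in electronic energy between the separate, relaxed molecules of the two sides at M06-2X/def2-TZVP//B3LYP-D3(BJ)/def2-SVP in the gas phase.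

Next name, with the first of its two basis sets. Here I find a 24.8 kcal/mol barrier in electronic energy above the separated molecules at ωB97X-D/6-311+G(d,p)//B3LYP-D3(BJ)/def2-SVP in the gas phase. Against the geometry's own level, in electronic energy in the gas phase, the change from B3LYP-D3(BJ)/def2-SVP to ωB97X-D/6-311+G(d,p)//B3LYP-D3(BJ)/def2-SVP raises the barrier, counted from the separated molecules, by 5.9 kcal/mol. The product side stands at a -26.4 kcal/mol reaction energy in electronic energy between the separate, relaxed molecules of the two sides at ωB97X-D/6-311+G(d,p)//B3LYP-D3(BJ)/def2-SVP in the gas phase.

Same name, second basis set. The product side comes out as a -23.6 kcal/mol reaction energy in electronic energy between the separate, relaxed molecules of the two sides at ωB97X-D/def2-TZVP//B3LYP-D3(BJ)/def2-SVP in the gas phase. The saddle point has a 27.4 kcal/mol barrier in electronic energy above the separated molecules at ωB97X-D/def2-TZVP//B3LYP-D3(BJ)/def2-SVP in the gas phase. For the shift, in electronic energy in the gas phase, the change from B3LYP-D3(BJ)/def2-SVP to ωB97X-D/def2-TZVP//B3LYP-D3(BJ)/def2-SVP raises the barrier, counted from the separated molecules, by 8.5 kcal/mol.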